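`C[Si](C)(C)[N:5]=[N+:6]=[N-:3].COC(=O)[CH:9]=[CH2:7]>>COC(=O)[C@@H:9]1[N:3]=[N:6][N:5]([Si](C)(C)C)[CH2:7]1`

`C[Si](C)(C)[N:5]=[N+:6]=[N-:3].COC[CH:9]=[CH2:7]>>COC[C@H:9]1[N:3]=[N:6][N:5]([Si](C)(C)C)[CH2:7]1`

As drawn, from left to right, either reaction is a 1,3-dipolar cycloaddition of an azide to an alkene. The single change between the two structures is the group on C9: the methoxycarbonyl member carries an ester group there, its carbonyl carbon bonded directly to C9, and the methoxymethyl member carries a methylene group that bears a methoxy oxygen. The alkene of the methoxycarbonyl member is methyl acrylate, that of the methoxymethyl member allyl methyl ether, and in each C7 is the terminal methylene end of the double bond C7-C9. The azide is the same in both reactions: trimethylsilyl azide, a chain of three nitrogen atoms in which N5 bears the silicon, N6 is the central atom and N3 is the terminal atom. Two bonds form in each reaction, N5-C7 and N3-C9, and no bond breaks as drawn. N5-N6 drops to a single bond, and C7-C9 drops to a single bond. C9 is an atom of the new bond N3-C9, so the varied group sits directly on a reacting atom. Each product is a triazoline, a ring of five atoms running N5, N6, N3, C9, C7, with a double bond between N3 and N6 and a stereocentre at C9.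

The energies at both levels rest on the geometries optimised at B3LYP-D3(BJ)/def2-SVP; all barriers here are electronic energies in the gas phase; gaps of 1.0 kcal/mol or less are left uncalled; the two barriers have the same kind of zero: the separated molecules. The barriers at B3LYP-D3(BJ)/def2-SVP are 11.8 kcal/mol for the methoxycarbonyl member and 16.6 kcal/mol for the methoxymethyl member: the two lie 4.8 kcal/mol apart, and the methoxycarbonyl member has the lower barrier. For the methoxycarbonyl member the barrier at ωB97M-V/def2-TZVP is 17.3 kcal/mol, for the methoxymethyl member it is 22.3 kcal/mol; the methoxycarbonyl member's is the lower by 5.0 kcal/mol. With the change of level the methoxycarbonyl member's barrier moves by +5.5 kcal/mol and the methoxymethyl member's by +5.7 kcal/mol; taken as the methoxymethyl member's barrier less the methoxycarbonyl member's, the gap is +4.8 kcal/mol at B3LYP-D3(BJ)/def2-SVP and +5.0 kcal/mol at ωB97M-V/def2-TZVP, a move of 0.2 kcal/mol. Taking the counted pairs of the class together, 490 pairs of 505 reactions, the sizes of the moves have these medians: 6.2 kcal/mol for a barrier, 0.4 kcal/mol for a gap; for eight of ten gaps the move is 0.8 kcal/mol or less; 278 of the pairs have a gap that is called at B3LYP-D3(BJ)/def2-SVP: at ωB97M-V/def2-TZVP the order is kept in 240 of these, turned round in none and too close to call in 38; this pair is one of those counted. Should a further pair of this class come up, the gap at B3LYP-D3(BJ)/def2-SVP stands for the gap at ωB97M-V/def2-TZVP, give or take 0.8 kcal/mol in eight cases of ten; a barrier by itself moves by 6.2 kcal/mol in the median, at least twice as far as a gap (0.4 kcal/mol); how true either level is lies outside these numbers. For this pair the gap's move is 0.2 kcal/mol: within the 0.8 kcal/mol that covers eight cases of ten; the order of the two holds, with the methoxycarbonyl member the lower at B3LYP-D3(BJ)/def2-SVP as at ωB97M-V/def2-TZVP.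

How often such an estimate holds was counted on some computed cases of the class; for further cases it may hold less often.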